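The forecaster saw two drawn molecules, the list of bonds that change, and the question put to it. It saw no geometry, no energy and no orbital of the calculation.

What do the drawings hold? In the naming used from here on, partner A is `C=C[N:9]=[N+:4]=[N-:3]`, which bears N3, N4 and N9, and partner B is `[CH:5]#[C:1]B(OC)OC`, which bears C1 and C5. In partner A a vinyl group sits on N9, and N4 links N9 to the terminal N3. In partner B the boron with its two methoxy groups sits on C1, while C5 carries only a hydrogen. N9-C1 forms and N3-C5 forms, so a five-membered ring closes, giving `C=Cn1nncc1B(OC)OC`.

How did the reasoning go on the two lengths? The forecaster mistook N3 for the nucleophilic end of partner A, which in an azide is the substituted nitrogen, here N9. It thought C5 to be the open and electrophilic end of partner B. From that pairing it expected N3-C5 to be the tighter of the two contacts at the saddle point, and it expected N9-C1 to stay the wider one.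

How did it go on the barrier? The forecaster reasoned that additions of this kind to a plain triple bond cost a good deal of energy. The boron group was thought to help somewhat, but the forecaster assumed that placing C1 beside the substituted N9 would cancel that help. It expected the count from the complex of the two partners to add something on top.

And on the look of the saddle point? The forecaster reasoned that closing a ring of this kind should release much energy, so it expected the two new contacts to be still long at the top of the climb.

Now to the optimised saddle point, which has a single imaginary frequency of 401i cm-1. Its contact at the boron-bearing carbon appears as an N9-C1 distance of 2.30 Å at the transition state. The forecast of 2.30 Å for N9-C1 was exactly right, which counts as a hit.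

The other contact, at the carbon that carries hydrogen, appears as an N3-C5 distance of 2.00 Å. For this bond, the forecast of 2.15 Å for N3-C5 was 0.15 Å too long, which counts as a hit.

How high is the climb? A convention comes before any energy: the level is ωB97M-V/def2-TZVP//B3LYP-D3(BJ)/def2-SVP in the gas phase and the energies are given in electronic energy with zero-point energy, unless something else is named; a barrier is counted from the complex of the two partners. The functionals spread out on the fixed geometries: with the saddle point and the minima on both sides kept as optimised at B3LYP-D3(BJ)/def2-SVP, the barrier in electronic energy with zero-point energy above the complex of the two partners in the gas phase comes to 18.4 kcal/mol at B3LYP-D3(BJ)/def2-SVP, 16.8 kcal/mol at B3LYP/6-31G(d), 24.5 kcal/mol at M06-2X/6-311+G(d,p), 25.9 kcal/mol at M06-2X/def2-TZVP and 23.5 kcal/mol at ωB97M-V/def2-TZVP. As to the height, the blind forecast of 23.0 kcal/mol for the barrier in electronic energy with zero-point energy above the complex of the two partners at ωB97M-V/def2-TZVP//B3LYP-D3(BJ)/def2-SVP in the gas phase was 0.5 kcal/mol too low, which counts as a hit. Beyond the saddle point the path ends in the ring, with a reaction energy in electronic energy with zero-point energy between the minima at the two ends of the path at ωB97M-V/def2-TZVP//B3LYP-D3(BJ)/def2-SVP in the gas phase that comes to -57.7 kcal/mol.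

Where along the path does the saddle point stand? One definition is needed: by bond order is meant the Wiberg bond order in the IAO basis, by charge the IAO charge, at B3LYP-D3(BJ)/def2-SVP. Bond by bond, N9-C1 has covered 19% of the way to its product bond order at the transition state, and N3-C5 has covered 30% of the way to its product bond order. The calculation also finds that on average the two forming bonds stand at 24% of their change in bond order. The blind forecast that the transition state would be early holds: this is an early transition state.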